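On seeing `NC[NH:8][CH2:6][O:2][CH3:9]` set beside its products `[O:2]=[CH2:6]` and `NC[NH:8][CH3:9]`, the forecaster thought of a methyl group handed over within one molecule while the molecule falls apart. As drawn, C9-N8 forms, C9-O2 breaks and C6-N8 breaks, and C6-O2 rises to a double bond. The reacting atoms O2, C6, N8 and C9 close a ring of four atoms at the transition state.

The forecaster reasoned that passing a saturated carbon across so small a ring would be costly. It reasoned that the migrating carbon could not be approached from the back in a straight line. The forecaster argued that N8 would have to attack C9 at the very moment at which its own link to C6 is given up. The aminomethyl group on N8 was expected to offer no special help, and the forecaster assumed that no separation of charge would ease the passage. From this a very high barrier was expected.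

For the geometry, the forecaster pictured the methyl carbon about midway between O2 and N8, with its bond to oxygen expected to be strongly stretched. The forecaster thought that C6-N8 should also be substantially broken, so that O2 could begin to build the carbonyl group. That bond was expected to be stretched somewhat further than the methyl carbon's bond to oxygen. The transition state should then stand balanced between the two ends of the path, and the forecaster judged it central.

Turning to the optimised structures, the methyl carbon's bond to oxygen comes up as the opening question. The calculation has C9-O2 at 1.41 Å at the reactant end of the path, and at the saddle point C9-O2 at 2.10 Å at the transition state. The forecast of 1.95 Å for C9-O2 is 0.15 Å shorter than the calculated value and counts as a hit. The new contact of the methyl carbon appears as C9-N8 at 2.07 Å.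

The bond from nitrogen to the methylene carbon is the next to examine. The reactant minimum shows C6-N8 at 1.44 Å at the reactant end of the path, and the saddle point C6-N8 at 1.49 Å at the transition state. On this distance, the forecast of 2.05 Å for C6-N8 is 0.56 Å longer than the calculated value.

How high does the saddle point lie? For the convention, energies are given in electronic energy at ωB97M-V/def2-TZVP//B3LYP-D3(BJ)/def2-SVP in the gas phase, unless something else is named, and a barrier is counted from the minimum at the reactant end of the path. The computed climb is a 73.5 kcal/mol barrier in electronic energy above the minimum at the reactant end of the path at ωB97M-V/def2-TZVP//B3LYP-D3(BJ)/def2-SVP in the gas phase. The blind forecast of 57.0 kcal/mol for the barrier in electronic energy above the minimum at the reactant end of the path at ωB97M-V/def2-TZVP//B3LYP-D3(BJ)/def2-SVP in the gas phase lies 16.5 kcal/mol under the calculated value.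

What remains is how far each bond has come at the saddle point. Here by bond order is meant the Wiberg bond order in the IAO basis, by charge the IAO charge, at B3LYP-D3(BJ)/def2-SVP. For the two bonds of the methyl carbon, C9-N8 has covered 45% of the way to its product bond order at the transition state, and C9-O2 has covered 57% of the way to its product bond order. For the bond that sets formaldehyde free, C6-N8 has covered 13% of the way to its product bond order. Across the set, the three forming and breaking bonds have made 38% of their change in bond order on average. As to where the saddle point stands on the path, the blind forecast that the transition state would be central does not hold: this is an early transition state.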